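From `C1CC1[N+:1](=[CH2:4])[O-:9].FC(F)[C:8]#[CH:7]>>FC(F)[C:8]1=[CH:7][CH2:4][N:1](C2CC2)[O:9]1`, the bonds to be made are C4-C7 and O9-C8, and those that have to give way are the double bond C4-N1 and the triple bond C7-C8. As drawn, from left to right, this step is a 1,3-dipolar cycloaddition of a nitrone to an alkyne. On the left stands the nitrone `[CH2:4]=[N+:1]([O-:9])C1CC1`: C4 is a methylene end, doubly bonded to N1, and N1 carries a formal positive charge and a cyclopropyl group, while O9, singly bonded to N1, carries a formal negative charge. Its partner `[CH:7]#[C:8]C(F)F` is a terminal alkyne: C7 bears one hydrogen, and C8 bears a difluoromethyl group, whose carbon holds two fluorines and one hydrogen. The right side holds one molecule, `FC(F)[C:8]1=[CH:7][CH2:4][N:1](C2CC2)[O:9]1`, and it is drawn with no formal charges. C4-C7 joins the methylene end to the hydrogen-bearing alkyne carbon, and O9-C8 joins the oxygen to the alkyne carbon with the difluoromethyl group. These two new bonds close a five-membered ring of N1, O9, C8, C7 and C4. In that ring C4-N1 drops to a single bond and C7-C8 drops to a double bond. A reaction energy here is the product side's energy less the reactant side's, taken between the separate, relaxed molecules of the two sides; the class is one in which two molecules become one; energies, geometries and harmonic frequencies alike come from B3LYP-D3(BJ)/def2-SVP, gas phase. The correction of this step is +3.9 kcal/mol: its reaction energy is -53.8 kcal/mol in electronic energy and -49.9 kcal/mol with zero-point energy. Zero-point energy is what vibrations hold even at absolute zero; one molecule made from two has more vibrations than the two had together. Over all 22,029 computed steps in which two molecules become one, whatever their class, none larger than 28 non-hydrogen atoms, +4.5 kcal/mol is the median correction, and from +3.4 kcal/mol to +5.6 kcal/mol lie four in five; so a step of no known class is estimated by its electronic reaction energy plus 4.5 kcal/mol, with 1.1 kcal/mol as the margin. That count is mostly of cycloadditions, though, and a whole class of any kind can lie outside its margin. Among 424 counted steps of this class the median correction is +3.9 kcal/mol; +3.3 kcal/mol to +4.3 kcal/mol holds four in five; this step's own correction lies inside that range. The finer rule puts the reaction energy with zero-point energy of a further step of the class at its electronic reaction energy plus 3.9 kcal/mol, margin 0.6 kcal/mol (how far that range reaches from its median); the margins told here describe the correction's spread, not the reaction energy's accuracy. Here the rule by the count of molecules yields -49.3 kcal/mol and the calculation -49.9 kcal/mol: a gap of 0.6 kcal/mol, inside that rule's margin of 1.1 kcal/mol. The class's rule on this step: -53.8 kcal/mol plus 3.9 kcal/mol gives -49.9 kcal/mol, which is the computed value to the tenth; of the two the class's rule lands nearer.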